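What stands at the reactant end, and which questions does it leave open? Two molecules lie side by side. One is the imine `C[C:4](C)=[NH:1]`, with a double bond drawn between C4 and N1 and two methyl groups on C4. The other is the hydroxy aldehyde `[OH:5][CH2:9][CH:7]=[O:10]`, in which the aldehyde carbon C7 carries O10 and is joined to the methylene carbon C9, and C9 bears the hydroxyl group made of O5 and H5. The products are `C[C:4]1(C)[NH:1][CH:7]1[OH:10]` and `[O:5]=[CH2:9]`.

A comparison of the drawings gives the list of changes. C7 ends up bonded to both ends of the imine, so the bonds N1-C7 and C4-C7 form, and a three-membered ring closes. H5 leaves one oxygen for the other: O5-H5 breaks and O10-H5 forms. C9-C7 breaks, and the methylene carbon departs with O5 as formaldehyde, in which C9-O5 rises to a double bond. C7-O10 drops to a single bond, and so does C4-N1.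

That is a long list for one step, and the drawings say nothing about its course. Which of the two ring bonds changes sooner? Does the hydrogen move while the carbon chain is still whole? Where on the path does the transition state lie, and how high is it?

Two conventions must be fixed, or the numbers mean nothing. For the bonding, charges are IAO charges and bond orders are Wiberg bond orders in the IAO basis. For the energies, the level is B3LYP-D3(BJ)/def2-SVP in the gas phase and the energies are given in electronic energy, unless something else is named; a barrier is counted from the complex of the two partners.

The place to look now is a point near the start of the stretch, and the things to check there are the two distances from C7 to the imine and the position of H5 between its oxygens. The computed path shows that at 25% of the stretch of the path in which the bonds change the electronic energy at B3LYP-D3(BJ)/def2-SVP in the gas phase is 24.9 kcal/mol above the complex of the two partners, with O10-H5 at 1.69 Å (bond order 0.12), C4-C7 at 2.51 Å (0.02), N1-C7 at 1.83 Å (0.40), O5-H5 at 1.00 Å (0.75), C9-C7 at 1.54 Å (0.95).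

The next thing to ask about is the sequence. For the two ring bonds, along the path N1-C7 changes before C4-C7. For the hydrogen, along the path O10-H5 and O5-H5 change together. For the hydrogen against the chain, along the path C9-C7 lags behind O5-H5.

Is there a resting place somewhere among all these changes? In the calculation, the path has a single stage.

Where, then, is the top? On this path the transition state comes at 73% of the stretch of the path in which the bonds change, and judged by how far the bond changes have come, the transition state is late.

How high is it? The climb comes out as a barrier in electronic energy above the complex of the two partners at B3LYP-D3(BJ)/def2-SVP in the gas phase that comes to 63.3 kcal/mol. A sceptic asks for a second opinion on the same geometries, and that opinion is a barrier in electronic energy above the complex of the two partners at ωB97M-V/def2-TZVP//B3LYP-D3(BJ)/def2-SVP in the gas phase that comes to 70.9 kcal/mol.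

What remains to inspect is the far end of the stretch. The things to read there are the ring bond from C4, the separation of C9 from C7, and the energy that is still held: at 100% of the stretch of the path in which the bonds change the electronic energy at B3LYP-D3(BJ)/def2-SVP in the gas phase is 44.5 kcal/mol above the complex of the two partners, with O10-H5 at 0.98 Å (bond order 0.77), C4-C7 at 1.68 Å (0.81), N1-C7 at 1.45 Å (0.96), O5-H5 at 1.71 Å (0.09), C9-C7 at 2.39 Å (0.08).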